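I start at the reactant end, with two separate molecules and every bond as drawn: `C[CH:1]=[N+:8]=[N-:4].C[C:6]#[C:2]c1ncco1>>C[C@@H:1]1[N:8]=[N:4][C:6](C)=[C:2]1c1ncco1`. As drawn, from left to right, this step is a 1,3-dipolar cycloaddition of a diazo compound to an alkyne.

I read the left molecule. C1 carries a methyl group and one hydrogen, and it is doubly bonded to N8. N8 is doubly bonded to N4, which ends the chain. N8 bears the formal plus charge and N4 the formal minus charge.

Now the right molecule. C2 and C6 share a triple bond. C6 carries a methyl group. C2 carries a five-membered ring with one oxygen and one nitrogen, attached through the ring carbon that stands between those two atoms. That ring is drawn alike on both sides, so I set it aside.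

Next I compare the two sides of the reaction. C1 gets a new partner in C2, and C1-C2 forms. N4 gets a new partner in C6, and N4-C6 forms. Those are the two new bonds. The drawn product holds a five-membered ring of C1, N8, N4, C6 and C2. C1-N8 drops to a single bond. C2-C6 drops to a double bond. The formal charges are gone on the right. I keep my eye on C1-C2 and N4-C6 from here on.

The level is B3LYP-D3(BJ)/def2-SVP in the gas phase and the energies are given in electronic energy, unless something else is named; a barrier is counted from the complex of the two partners. Bond orders are Wiberg bond orders in the IAO basis.

I go to C1 and C2, and to N4 and C6. At 1% of the stretch of the path in which the bonds change the electronic energy at B3LYP-D3(BJ)/def2-SVP in the gas phase is 8.1 kcal/mol above the complex of the two partners, with C1-C2 at 2.68 Å (bond order 0.06), N4-C6 at 2.69 Å (0.05).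

Now I commit to the top of the climb. How high is the barrier? The calculation finds a 13.9 kcal/mol barrier in electronic energy above the complex of the two partners at B3LYP-D3(BJ)/def2-SVP in the gas phase, and beside it stands a 14.8 kcal/mol barrier in electronic energy above the complex of the two partners at ωB97M-V/def2-TZVP//B3LYP-D3(BJ)/def2-SVP in the gas phase.

Where does the transition state lie? The transition state lies at 33% of the stretch of the path in which the bonds change.

How far have the bond changes come at the transition state? Judged by how far the bond changes have come at the transition state, 24% on average (under 40% early, over 60% late), the transition state is early; the per cent of the stretch says where it lies on the way, which is another measure.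

The path has a single stage.

I return to C1 and C2, and to N4 and C6, once more. At 75% of the stretch of the path in which the bonds change the electronic energy at B3LYP-D3(BJ)/def2-SVP in the gas phase is 15.0 kcal/mol below the complex of the two partners, with C1-C2 at 1.74 Å (bond order 0.85), N4-C6 at 1.88 Å (0.75).

At 75% of that stretch the path is not yet at its end: the energy there lies 38.7 kcal/mol above the minimum at the product end of the path. For the whole step I have a -53.7 kcal/mol reaction energy in electronic energy between the minima at the two ends of the path at B3LYP-D3(BJ)/def2-SVP in the gas phase.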